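How high is the barrier when this diazo compound adds to a chlorinated alkyne, and how far does that number depend on the kind of calculation?

Let us begin with the drawing itself: `CC[C:8](C)=[N+:2]=[N-:7].Cl[C:3]#[CH:6]>>CC[C@:8]1(C)[N:2]=[N:7][CH:6]=[C:3]1Cl`. The step drawn here, read from left to right, is a 1,3-dipolar cycloaddition of a diazo compound to an alkyne.

Take the diazo compound from its carbon end. C8 carries a methyl group and an ethyl group, and its third link is a double bond to N2. N2 is the middle atom of the chain and bears a formal positive charge. N7 stands at the end of the chain, bears a formal negative charge and has no substituent at all.

Now the alkyne, which has just two carbons, joined by the triple bond C3-C6. C3 carries the chlorine atom and C6 carries a hydrogen atom, so the two ends of this triple bond are different. The drawing tells us which end meets which: the chlorine-bearing carbon goes to the carbon of the diazo compound, and the hydrogen-bearing carbon goes to the terminal nitrogen.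

Two bonds form: C8-C3 and N7-C6. C8-N2 drops to a single bond, and C3-C6 drops to a double bond. N2-N7 is drawn as a double bond on both sides of the arrow. The formal charges on N2 and N7 are gone from the product.

What is new in the product is a five-membered ring of C8, N2, N7, C6 and C3, in which C8 is a ring carbon holding the methyl and ethyl groups, C3 holds the chlorine atom and C6 holds the hydrogen atom.

Counted from the separated molecules: electronic energies, gas phase, geometries from B3LYP-D3(BJ)/def2-SVP throughout. The barrier of this step: 5.7 kcal/mol at B3LYP-D3(BJ)/def2-SVP; 9.4 kcal/mol at ωB97M-V/def2-TZVP; the move, +3.7 kcal/mol. The class's own record, 226 steps computed alike: a median move of +3.7 kcal/mol, eight of ten from +2.8 kcal/mol to +6.4 kcal/mol: this step lies inside that span. What to allow for on a next step of this class computed alike: 2.7 kcal/mol around the barrier at B3LYP-D3(BJ)/def2-SVP with the class's median added, as in eight of ten or more of these steps. On this step itself 5.7 kcal/mol with the median added gives 9.4 kcal/mol, 0.0 kcal/mol from the 9.4 kcal/mol at ωB97M-V/def2-TZVP: within that allowance.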